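First thought on seeing the structures: one molecule goes in and two come out, `C[Se@:7](=[O:9])[CH2:5][CH2:2]C(=O)C(F)(F)F>>C[Se:7][OH:9].O=C(C(F)(F)F)[CH:2]=[CH2:5]`.

The step drawn here, read from left to right, is a selenoxide syn elimination.

The left side carries a methyl group and an oxygen, O9, on selenium, Se7. Selenium is joined through C5 to C2, and C2 bears H2 and a ketone whose carbonyl carbon holds a trifluoromethyl group. On the right, the former H2 sits on O9, and C2 and C5 are the two ends of an alkene beside the ketone. So H2-O9 forms, while H2-C2 and C5-Se7 break, C2-C5 rises to a double bond, and Se7-O9 drops to a single bond. The reacting atoms H2, C2, C5, Se7 and O9 form a ring of five atoms at the transition state. This transition state is s-trans: the oxygen of the non-reacting carbonyl group on C2 lies on the side of its bond to C2 away from the forming double bond C2-C5.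

What should such a step cost? The forecaster judged the selenium-oxygen unit to be a strong internal base. It reasoned that this unit would be well placed to reach H2. The forecaster concluded that the step should be facile. Conjugation of the carbonyl with the new double bond should help further. The forecaster thought that gain would be partial because the enone should stay short of planar at the transition state. The forecaster concluded with one figure for the barrier in electronic energy.

And the geometry? The forecaster expected C5-Se7 to stretch only moderately by the transition state. It reasoned that H2-C2 would be lengthened with H2 on its way to O9. The forecaster concluded that the transition state would sit about midway between reactant and products.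

Start with the carbon that gives up its hydrogen. The calculation has H2-C2 measuring 1.11 Å at the reactant end of the path, and the saddle point shows H2-C2 measuring 1.38 Å at the transition state. The forecast of 1.42 Å for H2-C2 came out 0.04 Å too long, which counts as a hit.

Next comes the bond to selenium. The optimised structures give C5-Se7 measuring 2.01 Å at the reactant end of the path, and then C5-Se7 measuring 2.21 Å at the transition state. The forecast of 2.25 Å for C5-Se7 came out 0.04 Å too long, which counts as a hit.

What of the atom that receives the hydrogen? Oxygen and hydrogen stand at H2-O9 measuring 1.25 Å, on the way to H2-O9 measuring 0.98 Å at the product end of the path. Across the ring, the computed geometry has an angle H2-C2-C5-Se7 of 1° at the transition state.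

How high is the pass? Barriers are counted from the reactant at its lowest located minimum; unless something else is named they are given in electronic energy, in the gas phase, at ωB97M-V/def2-TZVP//B3LYP-D3(BJ)/def2-SVP. For this step the calculation returns a barrier in electronic energy above the reactant at its lowest located minimum at ωB97M-V/def2-TZVP//B3LYP-D3(BJ)/def2-SVP in the gas phase that comes to 19.2 kcal/mol. The blind forecast of 18.0 kcal/mol for the barrier in electronic energy above the reactant at its lowest located minimum at ωB97M-V/def2-TZVP//B3LYP-D3(BJ)/def2-SVP in the gas phase came out 1.2 kcal/mol too low, which counts as a hit. Between the two sides of the drawn reaction lies a 5.0 kcal/mol reaction energy in electronic energy between the separate, relaxed molecules of the two sides at ωB97M-V/def2-TZVP//B3LYP-D3(BJ)/def2-SVP in the gas phase.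

Where does the charge stand on the way up? Bond orders are Wiberg bond orders in the IAO basis and charges are IAO charges, at B3LYP-D3(BJ)/def2-SVP. Selenium has 1.10 e on Se7 at the reactant end of the path and 0.89 e on Se7 at the transition state. For the oxygen the pair is -0.86 e on O9 at the reactant end of the path and -0.71 e on O9 at the transition state. The travelling hydrogen has 0.18 e on H2 at the reactant end of the path and 0.25 e on H2 at the transition state.

The last question is how far the bonds have come at the top of the pass. The three bonds that form or break show an H2-C2 bond order of 0.43, an H2-O9 bond order of 0.44 and a C5-Se7 bond order of 0.67. Beside them the calculation has a C2-C5 bond order of 1.19 and an Se7-O9 bond order of 1.08. The path runs in one stage. Along the path H2-C2 and H2-O9 change together, and along the path H2-C2 changes before C5-Se7. In numbers, H2-C2 has made 52% of its change in bond order at the transition state, and H2-O9 has made 50% of its change in bond order. For the bond to selenium, C5-Se7 has made 22% of its change in bond order. The three forming and breaking bonds have made 41% of their change in bond order on average. The three changes show a synchronicity of 0.76 at the transition state. The blind forecast that the transition state would be central holds: the transition state is central.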